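I start from the drawing: `O=C1CCC[CH:9]=[C:10]1F.FC(F)(F)[C:8](=[O:7])[O:3][OH:5]>>O=C1CCC[C@@H:9]2[C@@:10]1(F)[O:5]2.FC(F)(F)[C:8]([OH:7])=[O:3]`. C10 carries a fluorine and sits next to the ring ketone carbon. C9 carries one hydrogen and a ring methylene. On the other molecule, O5 holds H5 and is bonded to O3. O3 is bonded to C8, and C8 bears the carbonyl oxygen O7 and the trifluoromethyl group.

Now I commit to what the drawing demands. C9-O5 forms. C10-O5 forms. O5-O3 breaks. O5-H5 breaks, and H5-O7 forms. C9-C10 drops to a single bond. C8-O7 drops to a single bond, and O3-C8 rises to a double bond.

The step drawn here, read from left to right, is an epoxidation of an alkene by a peracid (the Prilezhaev reaction).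

How high should this be? The forecaster reasoned that the alkene would act as the nucleophile toward the weak oxygen-oxygen bond. It reasoned that the ring ketone and the fluorine would both drain the double bond and push the barrier up. The forecaster argued that the trifluoromethyl group would make the oxygen-oxygen bond very electrophilic and bring the barrier down. The forecaster concluded that the activated oxidant and the deactivated alkene would offset each other.

What about the whole step? The forecaster expected weak bonds to be traded for two strong carbon-oxygen bonds and a strong carbonyl. It thought that the epoxide ring and the lost conjugation of the enone would take back part of that gain.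

I need energies now. Unless the sentence names something else, read every energy as electronic energy at ωB97M-V/def2-TZVP on geometries from B3LYP-D3(BJ)/def2-SVP in the gas phase and every barrier as measured from the separated molecules.

I take the barrier. The calculation arrives at a barrier of 20.1 kcal/mol in electronic energy above the separated molecules at ωB97M-V/def2-TZVP//B3LYP-D3(BJ)/def2-SVP in the gas phase. The blind forecast of 20.0 kcal/mol for the barrier in electronic energy above the separated molecules at ωB97M-V/def2-TZVP//B3LYP-D3(BJ)/def2-SVP in the gas phase came out 0.1 kcal/mol too low, which counts as a hit.

Next I keep the geometries and change only the level. One set of structures, the saddle point and the minima on both sides as optimised at B3LYP-D3(BJ)/def2-SVP, gives a barrier in electronic energy above the separated molecules in the gas phase of 7.9 kcal/mol at B3LYP-D3(BJ)/def2-SVP, 21.4 kcal/mol at M06-2X/6-31G(d), 17.0 kcal/mol at ωB97X-D/6-311+G(d,p), 20.4 kcal/mol at ωB97X-D/def2-TZVP and 20.1 kcal/mol at ωB97M-V/def2-TZVP.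

I set each one against the geometry's own level, one at a time. From B3LYP-D3(BJ)/def2-SVP to M06-2X/6-31G(d)//B3LYP-D3(BJ)/def2-SVP the barrier, counted from the separated molecules, rises by 13.5 kcal/mol; both barriers are in electronic energy in the gas phase. Then the smaller basis of the third functional: from B3LYP-D3(BJ)/def2-SVP to ωB97X-D/6-311+G(d,p)//B3LYP-D3(BJ)/def2-SVP the barrier, counted from the separated molecules, rises by 9.1 kcal/mol; both barriers are in electronic energy in the gas phase. And its larger basis: from B3LYP-D3(BJ)/def2-SVP to ωB97X-D/def2-TZVP//B3LYP-D3(BJ)/def2-SVP the barrier, counted from the separated molecules, rises by 12.5 kcal/mol; both barriers are in electronic energy in the gas phase.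

The medium is my last change. At B3LYP-D3(BJ)/def2-SVP, in electronic energy, a conductor-like polarizable continuum model of acetonitrile in place of the gas phase moves the barrier, counted from the separated molecules, by 1.0 kcal/mol: the two values count as about the same. I try the second model of that solvent. At B3LYP-D3(BJ)/def2-SVP, in electronic energy, the SMD (solvation model based on density) continuum model of acetonitrile in place of the gas phase moves the barrier, counted from the separated molecules, by 1.0 kcal/mol: the two values count as about the same. I move to the other solvent. At B3LYP-D3(BJ)/def2-SVP, in electronic energy, a conductor-like polarizable continuum model of toluene in place of the gas phase moves the barrier, counted from the separated molecules, by 0.4 kcal/mol: the two values count as about the same. One model remains. At B3LYP-D3(BJ)/def2-SVP, in electronic energy, the SMD (solvation model based on density) continuum model of toluene in place of the gas phase moves the barrier, counted from the separated molecules, by 0.0 kcal/mol: the two values count as about the same.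

Where does the step lead?

The geometry's own level reports a -50.5 kcal/mol reaction energy in electronic energy between the minima at the two ends of the path at B3LYP-D3(BJ)/def2-SVP in the gas phase.

The path ends at a -53.3 kcal/mol reaction energy in electronic energy between the minima at the two ends of the path at ωB97M-V/def2-TZVP//B3LYP-D3(BJ)/def2-SVP in the gas phase.

I also note a -55.0 kcal/mol reaction energy in electronic energy between the separate, relaxed molecules of the two sides at ωB97M-V/def2-TZVP//B3LYP-D3(BJ)/def2-SVP in the gas phase.

The blind forecast of -52.0 kcal/mol for the reaction energy in electronic energy between the separate, relaxed molecules of the two sides at ωB97M-V/def2-TZVP//B3LYP-D3(BJ)/def2-SVP in the gas phase came out 3.0 kcal/mol too high.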